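What is the barrier for `CS[C:1](=[S:2])[O:4][c:7]1cccc(-c2c(F)c(F)c(F)c(F)c2F)c1>>CS[C:1]([S:2][c:7]1cccc(-c2c(F)c(F)c(F)c(F)c2F)c1)=[O:4]`, and how far does that number differ from one level of theory to the next?

Let us begin with the bonds. C7-S2 forms and C7-O4 breaks. C7 is a ring carbon of the aryl group, and that ring carries a pentafluorophenyl group in the meta position. In the reactant O4 stands between C1 and C7, with S2 bonded to C1 alone; in the product S2 stands between C1 and C7, with O4 bonded to C1 alone. The drawing therefore also asks for a change around C1: O4-C1 rises to a double bond and C1-S2 drops to a single bond. The methylthio group stays on C1 on both sides of the arrow. As drawn, from left to right, this step is a 1,3 shift of an aryl group from oxygen to sulfur in O-aryl thiono compounds.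

Two questions are open from here. How high is the saddle point between these two structures, and where does the product lie relative to the reactant? A third comes with them: what does each level of theory give for the same structures?

Before any number, you need to know where the structures come from. The saddle point and the minima on both sides were optimised at B3LYP-D3(BJ)/def2-SVP in the gas phase. Every other level below is a single-point calculation on those same structures. Unless something else is named, barriers are counted from the reactant at its lowest located minimum and given in electronic energy, in the gas phase, at B3LYP-D3(BJ)/def2-SVP.

The geometry's own level is our reference. The climb from the reactant comes out as a 40.1 kcal/mol barrier at B3LYP-D3(BJ)/def2-SVP in the gas phase, in electronic energy, above the reactant at its lowest located minimum. For the product side, the calculation gives a -13.3 kcal/mol reaction energy at B3LYP-D3(BJ)/def2-SVP in the gas phase, in electronic energy, between the reactant and the product, each at its lowest located minimum.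

Now take the other levels in groups, starting with the same functional and a second basis set. What does B3LYP-D3(BJ)/def2-TZVP make of these structures? Its single points yield a 37.8 kcal/mol barrier at B3LYP-D3(BJ)/def2-TZVP//B3LYP-D3(BJ)/def2-SVP in the gas phase, in electronic energy, above the reactant at its lowest located minimum. The product side comes to a -15.7 kcal/mol reaction energy at B3LYP-D3(BJ)/def2-TZVP//B3LYP-D3(BJ)/def2-SVP in the gas phase, in electronic energy, between the reactant and the product, each at its lowest located minimum. Going from B3LYP-D3(BJ)/def2-SVP to B3LYP-D3(BJ)/def2-TZVP//B3LYP-D3(BJ)/def2-SVP, in electronic energy in the gas phase, lowers the barrier, counted from the reactant at its lowest located minimum, by 2.3 kcal/mol.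

The next pair is one functional at two basis sets, M06-2X/6-31G(d) and M06-2X/6-311+G(d,p). The first of these gives a 45.2 kcal/mol barrier at M06-2X/6-31G(d)//B3LYP-D3(BJ)/def2-SVP in the gas phase, in electronic energy, above the reactant at its lowest located minimum. Beside it stands a -11.6 kcal/mol reaction energy at M06-2X/6-31G(d)//B3LYP-D3(BJ)/def2-SVP in the gas phase, in electronic energy, between the reactant and the product, each at its lowest located minimum. Going from B3LYP-D3(BJ)/def2-SVP to M06-2X/6-31G(d)//B3LYP-D3(BJ)/def2-SVP, in electronic energy in the gas phase, raises the barrier, counted from the reactant at its lowest located minimum, by 5.1 kcal/mol. The second of the pair gives a 43.3 kcal/mol barrier at M06-2X/6-311+G(d,p)//B3LYP-D3(BJ)/def2-SVP in the gas phase, in electronic energy, above the reactant at its lowest located minimum. With it comes a -13.6 kcal/mol reaction energy at M06-2X/6-311+G(d,p)//B3LYP-D3(BJ)/def2-SVP in the gas phase, in electronic energy, between the reactant and the product, each at its lowest located minimum. Going from B3LYP-D3(BJ)/def2-SVP to M06-2X/6-311+G(d,p)//B3LYP-D3(BJ)/def2-SVP, in electronic energy in the gas phase, raises the barrier, counted from the reactant at its lowest located minimum, by 3.2 kcal/mol.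

That leaves two more, which differ in functional and in basis set. On the structures from before, the first of them yields a 44.2 kcal/mol barrier at ωB97X-D/def2-SVP//B3LYP-D3(BJ)/def2-SVP in the gas phase, in electronic energy, above the reactant at its lowest located minimum. Its product side comes to a -13.1 kcal/mol reaction energy at ωB97X-D/def2-SVP//B3LYP-D3(BJ)/def2-SVP in the gas phase, in electronic energy, between the reactant and the product, each at its lowest located minimum. Going from B3LYP-D3(BJ)/def2-SVP to ωB97X-D/def2-SVP//B3LYP-D3(BJ)/def2-SVP, in electronic energy in the gas phase, raises the barrier, counted from the reactant at its lowest located minimum, by 4.1 kcal/mol. The remaining one gives a 41.4 kcal/mol barrier at ωB97M-V/def2-TZVP//B3LYP-D3(BJ)/def2-SVP in the gas phase, in electronic energy, above the reactant at its lowest located minimum. Alongside stands a -14.7 kcal/mol reaction energy at ωB97M-V/def2-TZVP//B3LYP-D3(BJ)/def2-SVP in the gas phase, in electronic energy, between the reactant and the product, each at its lowest located minimum. Going from B3LYP-D3(BJ)/def2-SVP to ωB97M-V/def2-TZVP//B3LYP-D3(BJ)/def2-SVP, in electronic energy in the gas phase, raises the barrier, counted from the reactant at its lowest located minimum, by 1.3 kcal/mol.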